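The reacting ends of both partners can be read off the drawn structures. In `[CH:6]#[N+:1][NH-:5]` a chain of three atoms runs from C6 through N1 to N5. C6 and N5 each carry one hydrogen, and no other group stands on the chain. The central N1 bears the formal positive charge, and N5 bears the formal negative charge. In `[CH:3]#[C:8]COC` the triple bond joins C8 and C3. C3 is a terminal carbon with one hydrogen, and C8 bears the methoxymethyl group. This group is the one substituent next to a reacting atom.

Two orientations are open, and each makes two new bonds. In the substituted carbon at carbon path, C6-C8 and N5-C3 form, which gives `COC[c:8]1[cH:6][n:1][nH:5][cH:3]1`. Here C8 ends up bonded to C6. In the substituted carbon at nitrogen path, C6-C3 and N5-C8 form, which gives `COC[c:8]1[cH:3][cH:6][n:1][nH:5]1`. Here C8 ends up bonded to N5. Each product holds a ring of five atoms, two of them nitrogen.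

The forecaster reasoned that C6 would be the nucleophilic end of the dipole, with the larger amplitude in its highest occupied orbital. It reasoned that the unoccupied orbital of the alkyne would be concentrated on the terminal carbon C3. The best orbital match should then pair C6 with C3 and N5 with C8. The forecaster judged that the methoxymethyl group would polarize the triple bond too weakly to reverse this preference. It thought that placing the new carbon-carbon bond at the open carbon C3 would help slightly as well. The forecaster expected that the electronic preference would dominate and that the substituted carbon at nitrogen path would have the lower barrier.

The level is ωB97M-V/def2-TZVP//B3LYP-D3(BJ)/def2-SVP in the gas phase and the energies are given in electronic energy, unless something else is named; a barrier is counted from the separated molecules. The blind forecast that the substituted carbon at nitrogen path would have the lower barrier does not hold: the barrier in electronic energy above the separated molecules at ωB97M-V/def2-TZVP//B3LYP-D3(BJ)/def2-SVP in the gas phase on the substituted carbon at carbon path, 8.4 kcal/mol, and that on the substituted carbon at nitrogen path, 7.5 kcal/mol, are about the same.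

At the saddle point of each path the reacting atoms form a ring of five atoms. For the analysis of these two structures, charges are IAO charges and bond orders are Wiberg bond orders in the IAO basis, at B3LYP-D3(BJ)/def2-SVP. C6-C8 has made 17% of its change in bond order at the transition state of the substituted carbon at carbon path, and N5-C3 has made 16% of its change in bond order. At the transition state of the substituted carbon at carbon path, C6-C8 and N5-C3 are about equally far along. Across the fork, C6-C3 has made 17% of its change in bond order at the transition state of the substituted carbon at nitrogen path, while N5-C8 has made 13% of its change in bond order. The transition state is early in both paths.

The two barriers can now be set directly side by side. Placed next to each other, the barrier in electronic energy above the separated molecules at ωB97M-V/def2-TZVP//B3LYP-D3(BJ)/def2-SVP in the gas phase of the substituted carbon at nitrogen path and that of the substituted carbon at carbon path lie 0.9 kcal/mol apart, which counts as about the same. The substituted carbon at nitrogen path and the substituted carbon at carbon path lie too close to name a winner.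

The charges come next, atom by atom, with the two saddle points next to each other. At the dipole carbon, the charge on C6 at the transition state of the substituted carbon at carbon path, -0.15 e, and that at the transition state of the substituted carbon at nitrogen path, -0.14 e, are about the same. At the dipole nitrogen, the charge on N5 at the transition state of the substituted carbon at nitrogen path, -0.37 e, is more negative than that at the transition state of the substituted carbon at carbon path, -0.34 e. The terminal alkyne carbon carries -0.22 e on C3 at the transition state of the substituted carbon at carbon path, set beside -0.24 e on C3 at the transition state of the substituted carbon at nitrogen path. The carbon bearing the methoxymethyl group carries -0.07 e on C8 at the transition state of the substituted carbon at carbon path, set beside -0.04 e on C8 at the transition state of the substituted carbon at nitrogen path.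

Beyond the saddle points lie the two products. For these, the reaction energy in electronic energy between the separate, relaxed molecules of the two sides at ωB97M-V/def2-TZVP//B3LYP-D3(BJ)/def2-SVP in the gas phase on the substituted carbon at carbon path, -111.3 kcal/mol, is higher than that on the substituted carbon at nitrogen path, -113.6 kcal/mol. The method behind the optimised structures supplies a pair of barriers of its own. One of the two is a 5.4 kcal/mol barrier in electronic energy above the separated molecules at B3LYP-D3(BJ)/def2-SVP in the gas phase on the substituted carbon at carbon path. Its counterpart is a 4.4 kcal/mol barrier in electronic energy above the separated molecules at B3LYP-D3(BJ)/def2-SVP in the gas phase on the substituted carbon at nitrogen path.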